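We begin at the board with what both reactions share: the diene `C/C=C/C=C/Cl` and an aldehyde partner. Let us write one of them out in full, with its atoms numbered: `C/[CH:4]=[CH:2]/[CH:9]=[CH:1]/Cl.COC(=O)OC[CH:5]=[O:8]>>COC(=O)OC[C@@H:5]1[C@@H:4](C)[CH:2]=[CH:9][C@@H:1](Cl)[O:8]1`. C4, the diene carbon with the methyl group, bonds to the aldehyde carbon C5. C1, the carbon with the chlorine, bonds to the aldehyde oxygen O8. Two bonds form, C4-C5 and C1-O8, and a ring of six atoms closes through C1, C9, C2, C4, C5 and O8. In the drawn product C2-C9 rises to a double bond. C4-C2 drops to a single bond, C9-C1 drops to a single bond, and C5-O8 drops to a single bond.

All of that is common ground. The one change sits on the carbon attached to C5. In `COC(=O)OC[CH:5]=[O:8]` that carbon carries the methoxycarbonyloxy group, and in `[O:8]=[CH:5]CF` it carries the fluoro group. C5 gains a bond in this step, so the carbon with the varied group stands next to a reacting atom and itself gains no bond. What does this swap do to the barrier? And does anything show at C4-C5, the new bond on C5, or at C1-O8, the new bond on the oxygen?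

We start with the barrier. Unless something else is named, barriers are counted from the separated molecules and given in electronic energy, in the gas phase, at ωB97M-V/def2-TZVP//B3LYP-D3(BJ)/def2-SVP. On that footing, from the fluoro member to the methoxycarbonyloxy member the barrier in electronic energy above the separated molecules at ωB97M-V/def2-TZVP//B3LYP-D3(BJ)/def2-SVP in the gas phase goes down by 1.8 kcal/mol, from 25.7 kcal/mol to 23.9 kcal/mol.

Now we look inside each transition state. Charges are IAO charges and bond orders are Wiberg bond orders in the IAO basis, at B3LYP-D3(BJ)/def2-SVP. We take C4-C5, then C1-O8, then the charges on the four atoms that gain a new bond: what does each member show? The two members are about the same in the share of its change in bond order that C4-C5 has made, the share of its change in bond order that C1-O8 has made, the charge on C4, the charge on C1, the charge on C5 and the charge on O8, all at the transition state.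

Within the methoxycarbonyloxy member, which of the two new bonds has come further? At the transition state of the methoxycarbonyloxy member, C1-O8 is less advanced than C4-C5.

Where on the path does the saddle point stand? The transition state is central in both members.

Then we go to the end of the step, the ring `COC(=O)OC[C@H]1O[C@H](Cl)C=C[C@@H]1C` and its fluoro counterpart `C[C@@H]1C=C[C@H](Cl)O[C@H]1CF`. The reaction energy in electronic energy between the separate, relaxed molecules of the two sides at ωB97M-V/def2-TZVP//B3LYP-D3(BJ)/def2-SVP in the gas phase for the methoxycarbonyloxy member, -31.9 kcal/mol, is higher than that for the fluoro member, -33.3 kcal/mol.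

Finally we put the two barriers side by side once more. The barrier in electronic energy above the separated molecules at B3LYP-D3(BJ)/def2-SVP in the gas phase for the methoxycarbonyloxy member, 16.7 kcal/mol, is lower than that for the fluoro member, 19.3 kcal/mol. Each member's transition state is the exo one; the endo paths are not compared here.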